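A: How high is the barrier for this step?

B: Take the drawing first. `O=C1/C(=C/c2cccc(-c3cc[c:4]([I:3])cc3)c2)Oc2ccccc21.[Cu:2]<-1(<-[NH](C)CC[NH:5]1C)[N:6]1CCCC1=[O:1]>>[Cu:2]<-1(<-[NH](C)CC[NH:5]1C)([N:6]1C(CCC1)=[O:1])([c:4]1ccc(-c2cccc(/C=C3\Oc4ccccc4C3=O)c2)cc1)[I:3]`. Both energies and geometries were taken from OrbMol v2, a neural network potential.

A: What sits on the metal?

B: At the start Cu2 carries dimethylethylenediamine and a deprotonated pyrrolidinone. The pyrrolidinone is a five-membered ring, with N6 on Cu2 and O1 on the carbon next to N6. In the drawing an arrow marks a bond for which the ligand gives both electrons.

A: And the diamine?

B: Both of its nitrogens sit on Cu2, and with the metal they close a five-membered ring. Each nitrogen carries a methyl group and a hydrogen, and H5 is one of those hydrogens.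

A: Which atoms move?

B: What happens here is the cleavage of an aryl-halogen bond at a neutral copper complex, an oxidative addition. The aryl ring holds I3 on C4, and a second benzene ring links it through an alkene to a benzofuranone. In the drawing Cu2-C4 and Cu2-I3 form while C4-I3 breaks.

A: The drawing leaves questions open. Where is the aryl iodide at the start?

B: At the start the two drawn molecules make up one complex. The aryl halide is not yet bound to Cu2 at the start, and its approach is part of the climb.

A: Which spin state?

B: All three points were computed with paired spins, as a singlet.

A: How far does the iodine travel from C4?

B: Before the step C4-I3 is 2.09 Å, at the saddle point 2.36 Å, after the step 2.92 Å. At the transition state Cu2-C4 is 2.08 Å, after the step 1.91 Å. At the transition state Cu2-I3 is 2.55 Å, after the step 2.49 Å.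

A: And around the metal?

B: The angle C4-Cu2-I3 is 60° at the saddle point and 82° after the step. The angle N6-Cu2-C4 goes from 98° in the transition state to 87° after the step. At the saddle point Cu2-N6 is 2.00 Å, after the step 1.94 Å.

A: Does H5 stay by O1?

B: The contact H5···O1 is 1.9 Å before the step, 1.8 Å at the transition state and 1.7 Å after the step.

A: Then the energies?

B: OrbMol v2 aims to copy ωB97M-V/def2-TZVPD; a small network taught at that level on similar steps corrected its electronic energies.

A: And the barrier I asked about?

B: The scale is gas-phase electronic energy, from the starting minimum. The step has a barrier that comes to 14.0 kcal/mol. One arrangement and conformer of the partners was followed, and a lower one is not ruled out. Counted from the start, the final form is 9.7 kcal/mol higher. At the end of this step one nitrogen of the chelating ligand is held only loosely by copper.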